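A: The problem as it is set. Given is the rearrangement `C[C:8]1=[C:5]=[N:6][C@@H:3](C)[NH:2]1>>C[C@:8]1([C:5]#[N:6])[NH:2][C@@H:3]1C`, one molecule on each side. On the convention: unless something else is named, an energy here is an electronic energy with zero-point energy at B97-D3/def2-mSVP in the gas phase, and a barrier is counted from the reactant as the data set optimised it. The data set of Grambow, Pattanaik and Green gives the geometries and the energies at B97-D3/def2-mSVP; ours, on these geometries, are the bond orders, the charges and any energy named at B3LYP-D3(BJ)/def2-SVP; for the saddle point the set checked that the motion of the imaginary mode fits the bonds that change, and it reports no path followed down from it. The data set lists this step in the opposite direction: the side told here as the reactant is the one that it lists as the product, and the barrier told here is counted from the data set's own energies of the saddle point and of that side. Wanted are the barrier and the reaction energy of the step.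

B: Read me the structures before anything else. What is bonded to what in the reactant?

A: The reactant is a ring of five atoms: N2, C3, N6, C5 and C8. C5 is drawn with two double bonds, one to C8 and one to N6. C3 bears a methyl group and a hydrogen, C8 bears the other methyl group, and N2 bears a hydrogen and is bonded to both C3 and C8.

B: And the product?

A: A ring of three atoms, N2, C3 and C8. C5 and N6 now stand outside the ring as a cyano group on C8. Two bonds do the work as drawn: C3-N6 breaks and C3-C8 forms. The reacting atoms C3, N6, C5 and C8 make a ring of four at the transition state.

B: So C3 changes its partner from one terminus of the cumulated unit to the other. How high would you put the barrier from the drawing alone?

A: There is a blind forecast to go by. The forecaster reasoned that a cumulated unit bent into a five-membered ring should put the reactant high in energy. It thought that a partial straightening toward the cyano group would give some of that back at the saddle point. Against that, the forecaster judged a thermal shift of this kind to be electronically hard, so it expected a barrier brought down by that relief but not made low.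

B: And what comes out?

A: The calculation gives a 41.6 kcal/mol barrier in electronic energy with zero-point energy at B97-D3/def2-mSVP in the gas phase (above the reactant as the data set optimised it). On the barrier: the blind forecast of 32.0 kcal/mol for the barrier in electronic energy with zero-point energy at B97-D3/def2-mSVP in the gas phase (above the reactant as the data set optimised it) lies 9.6 kcal/mol under the calculated value.

B: Then the geometry. What did the forecaster picture for the two bonds?

A: The forecaster pictured a saddle point where the breaking bond would be well stretched and the forming bond still long. It reasoned that N2 should keep C3 and C8 close, and that its lone pair could support positive character growing on C3. The forming contact was expected to be the longer of the two distances.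

B: What are the reference lengths?

A: The calculation gives C3-N6 measuring 1.45 Å in the reactant as the data set optimised it, and for the new bond C3-C8 measuring 1.51 Å in the product as the data set optimised it. The saddle point shows 2.12 Å for C3-N6 and 2.17 Å for C3-C8 at the transition state. On the breaking bond: the forecast of 1.95 Å for C3-N6 is 0.17 Å shorter than the calculated value. On the forming bond: the forecast of 2.15 Å for C3-C8 is 0.02 Å shorter than the calculated value and counts as a hit.

B: Lengths of different kinds of bond are awkward to compare. How far has each bond changed?

A: A word on the measure: by bond order is meant the Wiberg bond order in the IAO basis, by charge the IAO charge, at B3LYP-D3(BJ)/def2-SVP on the data set's geometries. The calculation gives a C3-N6 bond order of 0.33 at the transition state and a C3-C8 bond order of 0.27. In shares of the change: C3-N6 has made 71% of its change in bond order, and C3-C8 has made 28% of its change in bond order. On the pair: C3-N6 is further along than C3-C8 at the transition state.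

B: Where does that place the saddle point overall?

A: On the average: the two forming and breaking bonds have made 49% of their change in bond order on average at the transition state, and the transition state is central.

B: The forecaster spoke of positive character on C3. What do the charges say?

A: The calculation gives 0.08 e on C3 in the reactant as the data set optimised it and 0.03 e on C3 at the transition state. For the nitrogen that C3 leaves it gives -0.29 e on N6 in the reactant as the data set optimised it and -0.24 e on N6 at the transition state.

B: And the cyano group in the making?

A: The calculation gives a C5-N6 bond order of 2.04, with an N2-C8 bond order of 1.00 beside it.

B: That leaves the energy balance of the two sides.

A: The calculation gives a reaction energy in electronic energy with zero-point energy at B97-D3/def2-mSVP in the gas phase (between the two sides as the data set optimised them) that comes to -39.0 kcal/mol.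

B: And the way back?

A: For the back reaction the calculation gives an 80.5 kcal/mol reverse barrier in electronic energy with zero-point energy at B97-D3/def2-mSVP in the gas phase (above the product as the data set optimised it).

The answer: a barrier of 41.6 kcal/mol in electronic energy with zero-point energy at B97-D3/def2-mSVP in the gas phase (above the reactant as the data set optimised it); a reaction energy of -39.0 kcal/mol in electronic energy with zero-point energy at B97-D3/def2-mSVP in the gas phase (between the two sides as the data set optimised them).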